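All the forecaster could see were the structures, the bonds that change, the level and the medium; it saw no number from the calculation. The step on the page is `Clc1ccc([C@H:9]2[CH:7]=[CH:2][CH2:6][CH:4]=[CH:8]2)cc1>>Clc1ccc(-[c:9]2[cH:7][cH:2][cH:6][cH:4][cH:8]2)cc1.[H][H]`. As drawn, from left to right, this step is a loss of dihydrogen from a cyclohexa-1,4-diene to an arene.

Start with the drawing. The ring carries the chlorophenyl group on C9, and C9 also holds H9. Opposite C9 in the ring, C6 holds H6. The ring's two double bonds are C7-C2 and C4-C8, one on each side between those two carbons. The bonds H9-C9 and C6-H6 break, and H9 and H6 leave as dihydrogen in the same step. The chlorine on the outer ring stays out of the list of changing bonds.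

The forecaster reasoned that both hydrogens would leave in one move, with six electrons shifting around the ring. It thought the main cost would be stretching the two bonds to hydrogen at once, before the new H9-H6 bond and the new arene ring had paid much back. It judged that the chlorophenyl group should lower the barrier slightly, by spreading the character developing at C9 into its own ring. The forecaster thought the chlorine would be too remote to matter beyond a mild inductive pull. The forecaster inferred a barrier somewhat below that of the parent diene.

For the saddle, one would expect a strongly downhill step, which the forecaster guessed this one to be, to pull it toward the reactant side. The forecaster argued that the cost of the climb would mean much bond change had already happened there. The forecaster concluded that the transition state would be central. It expected C6-H6 to be clearly stretched, and it expected H9-H6 to be clearly formed yet longer than in free dihydrogen.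

Now the energies. Barriers are counted from the minimum at the reactant end of the path; unless something else is named they are given in electronic energy, in the gas phase, at ωB97M-V/def2-TZVP//B3LYP-D3(BJ)/def2-SVP. Across the whole step the calculation has a -3.0 kcal/mol reaction energy in electronic energy between the minima at the two ends of the path at ωB97M-V/def2-TZVP//B3LYP-D3(BJ)/def2-SVP in the gas phase. In electronic energy at this level, the step is closer to thermoneutral than the forecaster guessed. On the height of the climb, on the geometries optimised at B3LYP-D3(BJ)/def2-SVP, the saddle point's and those of the minima on both sides, the barrier in electronic energy above the minimum at the reactant end of the path in the gas phase comes to 45.2 kcal/mol at B3LYP-D3(BJ)/def2-SVP, 45.5 kcal/mol at B3LYP-D3(BJ)/def2-TZVP, 44.5 kcal/mol at PBE0-D3(BJ)/def2-TZVP, 50.6 kcal/mol at ωB97X-D/6-311+G(d,p) and 48.6 kcal/mol at ωB97M-V/def2-TZVP. The blind forecast of 43.0 kcal/mol for the barrier in electronic energy above the minimum at the reactant end of the path at ωB97M-V/def2-TZVP//B3LYP-D3(BJ)/def2-SVP in the gas phase came out 5.6 kcal/mol too low. Going from the gas phase to the SMD (solvation model based on density) continuum model of acetonitrile at B3LYP-D3(BJ)/def2-SVP, in electronic energy, moves the barrier, counted from the reactant at its lowest located minimum, by 0.1 kcal/mol, which counts as about the same. Going from the gas phase to the SMD (solvation model based on density) continuum model of toluene at B3LYP-D3(BJ)/def2-SVP, in electronic energy, moves the barrier, counted from the reactant at its lowest located minimum, by 0.1 kcal/mol, which counts as about the same.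

Next comes the motion of the atoms. The path has a single stage. The movement of the hydrogens comes with a single imaginary frequency of 1540i cm-1. Of the stretching of the three forming and breaking bonds in the imaginary mode, H9-H6 makes up 49%. Of the stretching of the three forming and breaking bonds in the imaginary mode, C6-H6 makes up 28%, and of the stretching of the three forming and breaking bonds in the imaginary mode, H9-C9 makes up 23%.

The distances come next. The two bonds that break begin with an H9-C9 distance of 1.11 Å at the reactant end of the path and a C6-H6 distance of 1.11 Å. Dihydrogen leaves with an H9-H6 distance of 0.76 Å at the product end of the path. The same pair of atoms stands at an H9-H6 distance of 1.05 Å at the transition state. The forecast of 1.05 Å for H9-H6 came out exactly right, which counts as a hit. Of the bonds that break, the one to H6 has a C6-H6 distance of 1.46 Å. The forecast of 1.45 Å for C6-H6 came out 0.01 Å too short, which counts as a hit. C6-H6 at the transition state, 1.46 Å, is shorter than H9-C9, 1.50 Å.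

By bond order is meant the Wiberg bond order in the IAO basis, by charge the IAO charge, at B3LYP-D3(BJ)/def2-SVP. For the three bonds to hydrogen, the calculation has H9-H6 with a bond order of 0.40 at the transition state, H9-C9 with a bond order of 0.46 and C6-H6 with a bond order of 0.49. The bond order of H9-C9 at the transition state, 0.46, and that of C6-H6, 0.49, are about the same. Around the ring the optimised structure has C9-C7 with a bond order of 1.16 at the transition state, C9-C8 with a bond order of 1.15 and C2-C6 with a bond order of 1.17. The remaining ring bonds show C6-C4 with a bond order of 1.17, C7-C2 with a bond order of 1.72 and C4-C8 with a bond order of 1.73. H9 carries 0.13 e on H9 at the reactant end of the path, then 0.03 e on H9 at the transition state. H6 carries 0.14 e on H6 at the reactant end of the path, then 0.04 e on H6 at the transition state.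

H9-H6 has covered 40% of the way to its product bond order. H9-C9 has covered 50% of the way to its product bond order, and C6-H6 has covered 47% of the way to its product bond order. H9-C9 and C6-H6 are about equally far along at the transition state, and along the path H9-C9 and C6-H6 change together. On average the three forming and breaking bonds stand at 46% of their change in bond order at the transition state, with a synchronicity of 0.94 at the transition state. On the look of the whole saddle, the blind forecast that the transition state would be central holds: this is a central transition state.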